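`O=C(C(F)(F)F)[CH:6]=[CH2:5].FC(F)(F)[C:9](=[O:10])[O:2][OH:8]`

What has to happen here, bond by bond? C5-O8 forms and C6-O8 forms, so that O8 ends up bridging the two alkene carbons. O8-O2 breaks, O8-H8 breaks, and H8-O10 forms, which hands the hydrogen to the carbonyl oxygen of the same peracid. The whole step is `O=C(C(F)(F)F)[CH:6]=[CH2:5].FC(F)(F)[C:9](=[O:10])[O:2][OH:8]>>O=C(C(F)(F)F)[C@H:6]1[CH2:5][O:8]1.FC(F)(F)[C:9]([OH:10])=[O:2]`.

Read from the drawings, the alkene `[CH2:5]=[CH:6]C(=O)C(F)(F)F` carries a trifluoroacetyl group on C6, and the peracid `[O:10]=[C:9]([O:2][OH:8])C(F)(F)F` carries a trifluoromethyl group on C9. C5-C6 and C9-O10 drop to single bonds, and C9-O2 rises to a double bond. The products are the epoxide `O=C([C@H]1CO1)C(F)(F)F`, whose ring has three members, and the acid `O=C(O)C(F)(F)F`. The saddle point has the ketone carbonyl group s-cis to the reacting C5-C6 double bond. Its geometry, and those of the minima on both sides, were optimised at B3LYP-D3(BJ)/def2-SVP in the gas phase; every other level enters as a single point on those geometries.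

A sceptic asks what a barrier for this step means before any value is quoted. Which energy, from which zero, at which level? The convention comes first: unless something else is named, an energy here is an electronic energy at B3LYP-D3(BJ)/def2-SVP in the gas phase, and a barrier is counted from the separated molecules.

How much does the quoted height depend on the level named beside it? Two other levels were applied to the same set of structures, and each deserves its own question. What does the change of basis set and the removal of the dispersion term do? In the calculation, going from B3LYP-D3(BJ)/def2-SVP to B3LYP/6-31G(d)//B3LYP-D3(BJ)/def2-SVP, in electronic energy in the gas phase, raises the barrier, counted from the separated molecules, by 1.5 kcal/mol. And what does the other level do on the same structures? Here going from B3LYP-D3(BJ)/def2-SVP to ωB97X-D/def2-SVP//B3LYP-D3(BJ)/def2-SVP, in electronic energy in the gas phase, raises the barrier, counted from the separated molecules, by 10.3 kcal/mol.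

With the shifts known, what are the heights themselves? Taken in the same order of levels, with the saddle point and the minima on both sides kept as optimised at B3LYP-D3(BJ)/def2-SVP, the barrier in electronic energy above the separated molecules in the gas phase comes to 13.0 kcal/mol at B3LYP-D3(BJ)/def2-SVP, 14.5 kcal/mol at B3LYP/6-31G(d) and 23.3 kcal/mol at ωB97X-D/def2-SVP.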